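Given the step `O=[N+]([O-])c1ccc([C@@H:4]2[CH:2]=[CH:11][CH2:7][CH:1]=[CH:5]2)cc1>>O=[N+]([O-])c1ccc(-[c:4]2[cH:2][cH:11][cH:7][cH:1][cH:5]2)cc1.[H][H]`, how high is its barrier and what does its transition state look like?

The forecaster could see the structures, the bonds that change, the level and the medium, but it could see no number from the calculation. The reactant is a six-membered ring with two double bonds, and a nitrophenyl group hangs on that ring. C4 carries the nitrophenyl group and H4, while C7, opposite it in the ring, carries H7. The bonds C2-C11 and C1-C5 are drawn double. H4-C4 and C7-H7 break and H4-H7 forms, and the ring of the product is drawn as a benzene ring. As drawn, from left to right, this step is a loss of dihydrogen from a cyclohexa-1,4-diene to an arene.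

The forecaster reasoned that both breaking bonds would go in a single transition state. It reasoned that the barrier would be set by the cost of stretching these two bonds against the gain of forming the benzene ring. Conjugation with the aryl group was thought to trim the barrier. The forecaster thought that the nitrophenyl group on C4 would make H4-C4 the weaker of the two bonds. It expected H4-C4 to be the longer of the two at the transition state. The forecaster pictured H4-H7 as largely built at that point, with the ring partly benzene-like. It concluded that the transition state would be central, neither early nor late.

The energy comes next, and here barriers are counted from the minimum at the reactant end of the path; unless something else is named they are given in free energy (harmonic, 1 atm), in the gas phase, at PBE0-D3(BJ)/def2-TZVP//B3LYP-D3(BJ)/def2-SVP. The calculation gives a barrier of 40.7 kcal/mol in free energy (harmonic, 1 atm) above the minimum at the reactant end of the path at PBE0-D3(BJ)/def2-TZVP//B3LYP-D3(BJ)/def2-SVP in the gas phase. The blind forecast of 42.0 kcal/mol for the barrier in free energy (harmonic, 1 atm) above the minimum at the reactant end of the path at PBE0-D3(BJ)/def2-TZVP//B3LYP-D3(BJ)/def2-SVP in the gas phase lies 1.3 kcal/mol over the calculated value and counts as a hit. For the step as a whole there is a reaction energy in free energy (harmonic, 1 atm) between the minima at the two ends of the path at PBE0-D3(BJ)/def2-TZVP//B3LYP-D3(BJ)/def2-SVP in the gas phase that comes to -12.3 kcal/mol.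

Now the geometry of the two breaking bonds. The optimised reactant has H4-C4 at 1.11 Å at the reactant end of the path, and the saddle point has H4-C4 at 1.50 Å at the transition state. The forecast of 1.51 Å for H4-C4 is 0.01 Å longer than the calculated value and counts as a hit. The other side of the ring starts from C7-H7 at 1.11 Å at the reactant end of the path and reaches C7-H7 at 1.46 Å at the transition state. The forecast of 1.46 Å for C7-H7 is exactly the calculated value and counts as a hit. Side by side, C7-H7 at the transition state, 1.46 Å, is shorter than H4-C4, 1.50 Å. The new bond passes through H4-H7 at 1.05 Å at the transition state on its way to H4-H7 at 0.76 Å at the product end of the path.

The electrons are the next question, and by bond order is meant the Wiberg bond order in the IAO basis, by charge the IAO charge, at B3LYP-D3(BJ)/def2-SVP. For the two breaking bonds, the bond order of H4-C4 at the transition state, 0.46, and that of C7-H7, 0.48, are about the same. Between the two departing atoms the saddle point has an H4-H7 bond order of 0.40 at the transition state. Around C4 the ring shows a C4-C2 bond order of 1.15 and a C4-C5 bond order of 1.16. Around C7 it shows a C11-C7 bond order of 1.17 and a C7-C1 bond order of 1.17. The two ring bonds drawn double in the reactant show a C2-C11 bond order of 1.73 and a C1-C5 bond order of 1.72.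

The charges on the departing atoms can be read along the path. One of them goes from H4 with a charge of 0.13 e at the reactant end of the path to H4 with a charge of 0.03 e at the transition state. Its partner goes from H7 with a charge of 0.14 e at the reactant end of the path to H7 with a charge of 0.05 e at the transition state. On the ring, the carbon that bears the aryl group goes from C4 with a charge of -0.11 e at the reactant end of the path to C4 with a charge of -0.02 e at the transition state. Across from it, the path leads from C7 with a charge of -0.25 e at the reactant end of the path to C7 with a charge of -0.16 e at the transition state.

What remains is the course of the step and the look of its transition state. In the calculation, the path runs in one stage, and along the path H4-C4 and C7-H7 change together. Measured between the two ends of the path, H4-C4 has made 50% of its change in bond order at the transition state, and C7-H7 has made 47% of its change in bond order. For the new bond, H4-H7 has made 40% of its change in bond order. This is less far along than the largely built bond that the forecaster pictured. Comparing the two breaking bonds, at the transition state, H4-C4 and C7-H7 are about equally far along. Over all three, on average the three forming and breaking bonds stand at 46% of their change in bond order at the transition state. The blind forecast that the transition state would be central holds: this is a central transition state.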